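Which bonds have to be made and which broken, and between which labelled atoms, in `CC[C:9]#[N+:1][CH2-:3].C[C:8]#[C:7]c1ccc(Cl)cc1>>CC[C:9]1=[N:1][CH2:3][C:8](C)=[C:7]1c1ccc(Cl)cc1`?

As drawn, from left to right, this step is a 1,3-dipolar cycloaddition of a nitrile ylide to an alkyne.

Two bonds form: C9-C7 and C3-C8. Each joins a carbon of one molecule to a carbon of the other. No bond is drawn as gone altogether.

What happens to the multiple bonds? C7-C8 is a triple bond in the alkyne and a double bond in the product. In the ylide, the nitrogen N1 stands in a triple bond to the carbon C9. On the product side, that carbon-nitrogen bond is double.

What does each molecule on the left bring to the reacting atoms? The ylide `[CH2-:3][N+:1]#[C:9]CC` has a methylene end at C3, which carries the formal negative charge, and N1 carries the formal positive charge. An ethyl group stands on C9. The alkyne `C[C:8]#[C:7]c1ccc(Cl)cc1` has two different ends: a methyl group on C8 and a para-chlorophenyl group on C7.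

Which end meets which? The new C9-C7 bond joins the ethyl-bearing carbon to the aryl-bearing carbon. The new C3-C8 bond joins the methylene carbon to the methyl-bearing carbon.

What stands on the right? The product `CCC1=NCC(C)=C1c1ccc(Cl)cc1` is one neutral molecule with a five-membered ring, made of four carbons and one nitrogen. Neither formal charge remains. The ring holds one carbon-nitrogen double bond and one carbon-carbon double bond.

For both reaction energies the reactant side's energy is taken off the product side's: a difference between the separate, relaxed molecules of the two sides; geometries, harmonic frequencies and energies are all computed at B3LYP-D3(BJ)/def2-SVP in the gas phase; throughout this class two molecules become one; free energies are for ideal gases at 298.15 K, each species at 1 atm. This step has an electronic reaction energy of -89.9 kcal/mol; in free energy it stands at -69.3 kcal/mol: a correction of +20.6 kcal/mol. The entropy term alone comes to +16.8 kcal/mol: the product is one molecule where two moved and turned freely, and that motion is now vibration; the remaining +3.8 kcal/mol of the correction comes from zero-point energy and thermal enthalpy. Across all classes, over 22,021 computed steps in which two molecules become one (none larger than 28 non-hydrogen atoms), the correction has a median of +18.1 kcal/mol, and four in five lie between +16.1 kcal/mol and +19.7 kcal/mol; so a step of no known class is estimated by its electronic reaction energy plus 18.1 kcal/mol, with 2.0 kcal/mol as the margin. That margin comes from the classes counted, most of them cycloadditions, and does not hold for every class: many steps that join two molecules add only about 15 kcal/mol. Counting this class alone, 296 steps give a median correction of +19.5 kcal/mol, four in five between +18.7 kcal/mol and +20.5 kcal/mol; this step's own correction lies over that range. With the class known, add 19.5 kcal/mol to a further step's electronic reaction energy to get the one in free energy, with a margin of 1.0 kcal/mol, that range's farthest reach from its median; the two margins come from how far the corrections scatter; the error of the level itself is in neither. For this step the coarser estimate is -71.8 kcal/mol, the computed value -69.3 kcal/mol: 2.5 kcal/mol away, outside the coarser rule's margin of 2.0 kcal/mol. With the class's median instead, -89.9 kcal/mol plus 19.5 kcal/mol makes -70.4 kcal/mol, 1.1 kcal/mol away from the computed -69.3 kcal/mol, outside the class's margin of 1.0 kcal/mol; the nearer estimate is the class's.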